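`C[C:1]1([OH:6])CCC[CH2:4]1>>C[C:1](CCC[CH3:4])=[O:6]` is the first reaction, and `NC(=O)[C:10]1([CH:3]=O)[CH2:11][CH2:7]1>>NC(=O)[C:10]([CH2:11][CH:3]=O)=[CH2:7]` is the second reaction. Which of the two, the opening of a five-membered ring alcohol to an open-chain ketone or the opening of a cyclopropane with the shift of its formyl group, has the higher barrier in electronic energy, and how close do the two barriers stand in free energy?

The reactant of the first reaction, `C[C:1]1([OH:6])CCC[CH2:4]1`, is a tertiary alcohol built on a five-membered carbon ring. C1 is the ring carbon that carries both substituents: a methyl group and a hydroxyl group, whose oxygen is O6 and whose hydrogen is H6. The ring runs from C1 through four methylene carbons, and C4 is one of the two methylenes bonded directly to C1. The molecule has seven heavy atoms and twelve hydrogens: three on the methyl group, eight on the ring and H6 on oxygen. The product, `C[C:1](CCC[CH3:4])=[O:6]`, is a ketone with an unbranched chain of six carbons and no ring. C1 is now its carbonyl carbon, with the methyl group on one side and a run of four carbons on the other, and that run ends at C4. Its heavy atoms and hydrogens are the same in number, and the drawing is an isomerisation of one molecule into one molecule. Four bonds change between the two drawings. C1-C4 breaks, and the ring opens at that point. O6-H6 breaks, which takes the hydroxyl hydrogen off oxygen. C4-H6 forms, and C4 becomes the terminal methyl group of the chain. C1-O6 rises to a double bond, and the alcohol oxygen becomes a carbonyl oxygen. The reacting atoms C1, O6, H6 and C4 form a ring of four atoms at the transition state. What stands at the end and not at the start is a carbonyl group, a second methyl group, at C4, and an open chain; what is gone is the hydroxyl group and the ring. The methyl group on C1 and the three unlabelled methylene carbons keep their hydrogens.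

The reactant of the second reaction, `NC(=O)[C:10]1([CH:3]=O)[CH2:11][CH2:7]1`, is a cyclopropane. Its three ring atoms are C10, C11 and C7; C11 and C7 are methylene carbons, and C10 is the quaternary ring carbon. C10 carries two substituents, a primary amide group and a formyl group whose carbon is C3. The molecule has eight heavy atoms and seven hydrogens: two on the amide nitrogen, one on C3 and two each on C11 and C7. The product, `NC(=O)[C:10]([CH2:11][CH:3]=O)=[CH2:7]`, has no ring. C10 now carries the amide group, a double bond to the methylene carbon C7 and a single bond to C11, and C11 carries C3, which is still the carbon of an aldehyde group. The product is an isomer of the reactant, and here too one molecule becomes one molecule. Four bonds change again. C10-C3 breaks, which detaches the formyl group from the ring carbon that held it. C11-C3 forms, which attaches the same group to the neighbouring methylene carbon. C11-C7 breaks, and the three-membered ring opens there. C10-C7 rises to a double bond, and C7 becomes the terminal methylene of an alkene. The reacting atoms C10, C11, C7 and C3 form a ring of four atoms at the transition state. Every hydrogen stays on the atom that carries it in the reactant, the amide group passes through untouched, and the aldehyde group stays an aldehyde group. What stands at the end and not at the start is a carbon-carbon double bond and an open chain; the ring is gone.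

Side by side, the two drawings share a plan. Each reactant has a single ring with one carbon bearing two substituents, and all other ring atoms are methylene carbons. Each product is open-chain and carries a new double bond. In each drawing one bond forms, two bonds break and one bond rises to a double bond. The two part ways in what moves. In the first reaction a single hydrogen atom moves, from oxygen to carbon; in the second reaction a formyl group moves whole, from one ring carbon to its neighbour. The new double bond joins carbon to oxygen in the first reaction and carbon to carbon in the second reaction. The ring bond that breaks ends at the substituted carbon in the first reaction; in the second reaction it joins the two methylene carbons. The rings have five atoms and three atoms, and the second reactant brings an amide nitrogen and two carbonyl groups, where the first reactant has neither.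

One or more of the bonds that form or break in the first reaction end at a hydrogen atom, in the second reaction none does; both start from one molecule and end as one; the two are paired because their electronic barriers lie within 5.0 kcal/mol, their heavy atoms within three, they share no molecule and are not of one class. All barriers here stand at ωB97M-V/def2-TZVP on geometries from B3LYP-D3(BJ)/def2-SVP in the gas phase; each barrier is counted from the minimum at the reactant end of the path. Zero-point and thermal terms come from a frequency calculation at B3LYP-D3(BJ)/def2-SVP, at 298.15 K. For the first reaction, in kcal/mol: 79.9 in electronic energy, 75.3 with zero-point energy, 75.1 as an enthalpy, 75.8 as a free energy (harmonic, 1 atm), 75.5 as a free energy (low modes after Grimme, 1 M). The barrier of the second reaction, kind by kind, in kcal/mol: 77.7 (electronic energy), 75.1 (with zero-point energy), 75.0 (enthalpy), 75.4 (free energy, harmonic, 1 atm), 75.2 (free energy, low modes after Grimme, 1 M). From 1 atm to 1 M neither free-energy barrier moves: in each reaction one species becomes one saddle point. What is left of the last step once the standard state is set aside, about -0.4 in the first reaction and about -0.2 kcal/mol in the second, is the low modes' treatment after Grimme.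

The first reaction's barrier is the higher by 2.2 kcal/mol in electronic energy; in free energy (low modes after Grimme, 1 M) no more than 1.0 kcal/mol lies between the two. Zero-point energy gives -2.0, the step to enthalpy -0.1, the step to free energy +0.3 and the last step -0.1 kcal/mol to the first reaction's barrier less the second's: in sum -1.9 kcal/mol, from +2.2 kcal/mol in electronic energy to +0.3 kcal/mol in free energy (low modes after Grimme, 1 M); a plus raises the first reaction's barrier against the second's. No other step moves the gap as far as zero-point energy does; among pairs of this kind (a hydrogen at the changing bonds in one reaction alone; both from one molecule to one) drawn as this one is, computed alike, in which one step leads at all, it is that step in 74 of every 100. Adding zero-point energy moves the first reaction's barrier by -4.6 and the second reaction's by -2.6 kcal/mol: the first reaction's step is the lower by 2.0 kcal/mol. O6-H6 sits in the hydroxyl group on C1, outside the ring of the drawn alcohol. Above 2,500 cm-1 the first reaction has twelve modes in the reactant and eleven at the saddle point, the second seven and seven; in both the first count equals the number of bonds to hydrogen atoms; the first reaction has one such mode fewer at its saddle point and one bond to hydrogen that breaks, O6-H6; the second reaction has none fewer and none that breaks. Of the two zero-point steps the modes above 2,500 cm-1 give -5.5 in the first reaction and 0.0 kcal/mol in the second, 5.5 kcal/mol apart, the lower in the first reaction; all other modes together give +0.9 in the first and -2.6 kcal/mol in the second. Drawn side by side, the pair has one hydrogen at a changing bond, H6 of the alcohol. In this pair, as in 79 of 100 of its kind, the lower zero-point step is that of the reaction with a hydrogen among the atoms whose bonds form or break; here every pair of the kind is counted, whichever step leads, and only the two zero-point steps are compared. The modes above 2,500 cm-1 are the stretches of the bonds to hydrogen; in the first reaction the hydrogen whose bond breaks has no such stretch at the saddle point, and that stretch's zero-point energy comes off the barrier; all other modes together take back 3.5 kcal/mol of the 5.5 kcal/mol that the modes above 2,500 cm-1 put between the two zero-point steps.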